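`C=CC[N:8]=[N+:1]=[N-:2].C[C:3]1=[CH:6]C1>>C=CC[N:8]1[N:1]=[N:2][C@:3]2(C)C[C@H:6]12`

`CC(C)[N:8]=[N+:1]=[N-:2].C[C:3]1=[CH:6]C1>>CC(C)[N:8]1[N:1]=[N:2][C@@:3]2(C)C[C@@H:6]12`

Taken from left to right as drawn, each of the two reactions is a 1,3-dipolar cycloaddition of an azide to an alkene.

The allyl member and the isopropyl member share one partner on the left-hand side, the cyclopropene `C[C:3]1=[CH:6]C1`, a three-membered carbon ring with a double bond between C3 and C6 and a methyl group on C3. The other partner in each reaction is an azide whose three nitrogen atoms form the chain N8, N1, N2, with a formal positive charge on N1 and a formal negative charge on N2. The right-hand side of each reaction holds a single molecule with two rings: a five-membered ring of N8, N1, N2, C3 and C6, fused through C6-C3 to the three-membered carbon ring. Two bonds form, N8-C6 and N2-C3. C6-C3 drops to a single bond, N8-N1 drops to a single bond, and the formal charges on N1 and N2 are gone. The azide is `C=CC[N:8]=[N+:1]=[N-:2]` in the allyl member and `CC(C)[N:8]=[N+:1]=[N-:2]` in the isopropyl member. The one group that changes from one member to the other is the group on N8: allyl in the allyl member, isopropyl in the isopropyl member. On each side it sits directly on N8, an atom whose bonds change: at the end of the azide chain on the left-hand side, and on the ring nitrogen bonded to N1 and C6 on the right-hand side.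

Lower means further towards the negative; at 1.0 kcal/mol or less apart, two reaction energies are too close to call; the same structures, those optimised in the gas phase, are used in both media; the four reaction energies are electronic energies, computed at B3LYP-D3(BJ)/def2-SVP; one definition serves both members: right-hand side less left-hand side, taken between the separate, relaxed molecules of the two sides. The allyl member's reaction energy in the gas phase amounts to -53.1 kcal/mol, the isopropyl member's to -51.7 kcal/mol: a difference of 1.4 kcal/mol, and the allyl member lies lower. In a conductor-like polarizable continuum model of toluene the reaction energy of the allyl member is -53.9 kcal/mol and that of the isopropyl member -52.8 kcal/mol, so that the allyl member lies 1.1 kcal/mol lower. Subtracting the allyl member's reaction energy from the isopropyl member's gives the energy of a formal exchange: the isopropyl member's reaction forwards, the allyl member's backwards. The allyl member's reaction energy shifts by -0.8 kcal/mol between the gas phase and the conductor-like model of toluene; the isopropyl member's shifts by -1.1 kcal/mol; with its sign, the difference is +1.4 kcal/mol before and +1.1 kcal/mol after the change, 0.3 kcal/mol apart. For 837 counted pairs from 758 reactions of the class, one reaction energy shifts by 0.5 kcal/mol and a pair's difference by 0.3 kcal/mol (median sizes); in eight pairs out of ten the difference changes by 0.7 kcal/mol at most; for the 574 pairs that can be ranked in the gas phase, the ranking in the conductor-like model of toluene is the same in 541, reversed in none and too close to call in 33; the pairs counted for the class include this pair. On a further pair from this class, carry the difference in the gas phase over unchanged; eight times out of ten the difference in the conductor-like model of toluene lies within 0.7 kcal/mol of that; the ranking is kept in 541 of 574 ranked pairs; for a single reaction energy the median shift is 0.5 kcal/mol: above a difference's 0.3 kcal/mol, yet under twice that; the accuracy of the continuum model is not what these counts test. This pair's own difference changes by 0.3 kcal/mol between the two settings, within the rule's 0.7 kcal/mol; the allyl member stays the lower member, in the gas phase and in the conductor-like model of toluene.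

How often such an estimate holds was counted on some computed cases of the class; for further cases it may hold less often.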